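`O=c1o[cH:6][cH:5][cH:4][c:8]1C(F)(F)F.[CH:3]#[CH:9]>>O=C1O[C@H:6]2[CH:5]=[CH:4][C@:8]1(C(F)(F)F)[CH:3]=[CH:9]2`

`O=c1o[cH:6][cH:5][cH:4][c:8]1C(F)(F)F.C1CC1[C:9]#[CH:3]>>O=C1O[C@H:6]2[CH:5]=[CH:4][C@:8]1(C(F)(F)F)[CH:3]=[C:9]2C1CC1`

The pair shown is made of two reactions of a single class: from left to right as drawn, a Diels-Alder reaction of a 2-pyrone with an alkyne each time.

The single change between the two structures is the group on C9: a hydrogen atom in the hydrogen member, a cyclopropyl group in the cyclopropyl member. On the left-hand side of each reaction stand two molecules, the same pyrone and an alkyne. The pyrone is a six-membered ring of a carbonyl carbon, a ring oxygen and the carbons C6, C5, C4 and C8; C8 carries a trifluoromethyl group and is bonded to C4 and the carbonyl carbon. The alkyne has its triple bond between C3 and C9, and C3 bears a hydrogen atom in both members. On the right-hand side stands one molecule, a bicycle with C6 and C8 as bridgeheads, joined by three bridges of two atoms each: the ring oxygen with the carbonyl carbon, C5 with C4, and C9 with C3. Two bonds form, C8-C3 and C6-C9, and no link between two atoms is gone. C4-C5 rises to a double bond. C8-C4 and C5-C6 each drop to a single bond. C3-C9 drops from a triple to a double bond. The changed group stands on C9 on both sides, an atom whose bonds change. On the left-hand side C9 is one end of the alkyne; on the right-hand side C9 is bonded to the bridgehead C6 and to C3, which places the group next to C6.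

Both reaction energies are defined alike: the difference between the separate, relaxed molecules of the two sides, with the left-hand side subtracted; neither the kind of energy nor the medium changes: each number is an electronic reaction energy in the gas phase; at neither level is a structure relaxed again: reactants and products stand as optimised at B3LYP-D3(BJ)/def2-SVP; a difference of 1.0 kcal/mol or less is too close to call; above that, the lower reaction energy is the more negative or less positive one.

At B3LYP-D3(BJ)/def2-SVP, -38.8 kcal/mol is computed as the reaction energy of the hydrogen member, -37.8 kcal/mol as that of the cyclopropyl member; with a difference of 1.0 kcal/mol no lower member is named.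

The reaction energies at B3LYP-D3(BJ)/def2-TZVP are -31.8 kcal/mol (the hydrogen member) and -30.5 kcal/mol (the cyclopropyl member); the difference comes to 1.3 kcal/mol, and the lower value belongs to the hydrogen member.

Run the cyclopropyl member's reaction forwards and the hydrogen member's backwards, on paper: the energy of that exchange is the cyclopropyl member's reaction energy less the hydrogen member's.

From B3LYP-D3(BJ)/def2-SVP to B3LYP-D3(BJ)/def2-TZVP, +7.0 kcal/mol is the shift of the hydrogen member's reaction energy and +7.3 kcal/mol that of the cyclopropyl member's; the difference reads +1.0 kcal/mol at B3LYP-D3(BJ)/def2-SVP and +1.3 kcal/mol at B3LYP-D3(BJ)/def2-TZVP and so changes by 0.3 kcal/mol.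

For 533 pairs from 315 reactions of the class, the median sizes are 7.0 kcal/mol for the shift of a reaction energy and 0.5 kcal/mol for the change of a difference; in eight pairs out of ten the change stays at 1.0 kcal/mol or less; for the 414 pairs that can be ranked at B3LYP-D3(BJ)/def2-SVP, the ranking at B3LYP-D3(BJ)/def2-TZVP is the same in 377, reversed in none and too close to call in 37; this pair was itself counted.

For a pair of the class that was not counted, the difference at B3LYP-D3(BJ)/def2-SVP serves as the estimate at B3LYP-D3(BJ)/def2-TZVP, to within 1.0 kcal/mol eight times out of ten; the lower member stays the lower in 377 of 414 pairs that can be ranked; single reaction energies are shifted at least twice as much, 7.0 kcal/mol against 0.5 kcal/mol in the median; what is measured is the change of level, not the error of either level.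

The rule, applied to this pair, misses by 0.3 kcal/mol, within the 1.0 kcal/mol allowed; the call is too close at B3LYP-D3(BJ)/def2-SVP; at B3LYP-D3(BJ)/def2-TZVP the lower reaction energy belongs to the hydrogen member.

How often such an estimate holds was counted on some computed cases of the class; for further cases it may hold less often.

B3LYP-D3(BJ)/def2-TZVP puts the reaction energies too high: on the same geometries ωB97M-V/def2-TZVP gives -40.6 kcal/mol for the hydrogen member and -40.3 kcal/mol for the cyclopropyl member. By those values the two reaction energies are too close to rank.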